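Question: what happens to the bonds in the step `C/[C:7](C(=[OH+])[CH:6]=[CH2:8])=[CH:1]\C(F)(F)F>>C[C:7]1=C(O)[CH+:6][CH2:8][C@@H:1]1C(F)(F)F`, and how high is its barrier?

The step drawn here, read from left to right, is a Nazarov cyclisation.

C1 carries a trifluoromethyl group and one hydrogen, and C7, its partner in a double bond, carries a methyl group. The trifluoromethyl group stands on the same side of the C7-C1 double bond as the methyl group. C7 is also joined to a carbonyl carbon whose oxygen bears a proton, and that oxygen carries the formal positive charge of the cation `[CH2:8]=[CH:6]C(=[OH+])/[C:7](C)=[CH:1]/C(F)(F)F`. The same carbonyl carbon is joined on its other side to C6. C6 bears one hydrogen and is doubly bonded to C8, a methylene end with two hydrogens. The chain of five carbons runs C1, C7, carbonyl carbon, C6, C8, with a double bond at either end and the protonated carbonyl group in the middle.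

The two ends of this chain become bonded: the new bond C8-C1 forms. C8-C6 drops to a single bond, and C7-C1 drops to a single bond. The product `C[C:7]1=C(O)[CH+:6][CH2:8][C@@H:1]1C(F)(F)F` is a cation with a five-membered ring of carbons. In it C8 is a methylene group of the ring, and C1 is a stereocentre bearing the trifluoromethyl group and its hydrogen. C7 bears the methyl group and has a double bond to the old carbonyl carbon, which now carries a neutral hydroxyl group. The formal positive charge stands on C6, which bears its one hydrogen.

Counted from the reactant at its lowest located minimum: electronic energies, gas phase, geometries from B3LYP-D3(BJ)/def2-SVP throughout. The barrier of this step: 15.7 kcal/mol at B3LYP/def2-SVP; 14.2 kcal/mol at B3LYP-D3(BJ)/def2-SVP; the move, -1.5 kcal/mol. Eight of ten of the 73 steps of its class computed alike show a move between -2.3 kcal/mol and -0.6 kcal/mol, with a median of -1.5 kcal/mol: this step lies inside that span. In eight of ten or more of these steps the class's median, added to the barrier at B3LYP/def2-SVP, gave the barrier at B3LYP-D3(BJ)/def2-SVP to within 0.9 kcal/mol: on a next step of the class computed alike allow for that much. For this step the sum is 14.2 kcal/mol and the barrier at B3LYP-D3(BJ)/def2-SVP 14.2 kcal/mol: 0.0 kcal/mol apart, within the allowance; taken as it is, the barrier at B3LYP/def2-SVP misses that at B3LYP-D3(BJ)/def2-SVP by 1.5 kcal/mol; this step is one of the 73 steps counted.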